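`c1coc(/[CH:8]=[CH:7]/[CH:9]=[CH2:1])c1.N#C/[CH:6]=[CH:5]/C#N`

Notes to self, cycloaddition of the furyl diene with the dinitrile. Six atoms carry all the bond changes: C1, C9, C7, C8 on one molecule and C5, C6 on the other, and at the saddle point these reacting atoms form a ring of six. The diene is `[CH2:1]=[CH:9]/[CH:7]=[CH:8]/c1ccco1`; the furan ring hangs on C8, and C1 is the methylene end. The partner is `N#C/[CH:6]=[CH:5]/C#N`, with one cyano group on C5 and one on C6. The labelled reaction is `c1coc(/[CH:8]=[CH:7]/[CH:9]=[CH2:1])c1.N#C/[CH:6]=[CH:5]/C#N>>N#C[C@@H:6]1[CH2:1][CH:9]=[CH:7][C@H:8](c2ccco2)[C@H:5]1C#N`.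

Reading the drawn structures: C1-C6 forms and C8-C5 forms, which closes a cyclohexene. C1-C9 drops to a single bond, C7-C8 drops to a single bond, C6-C5 drops to a single bond, and C9-C7 rises to a double bond. The furan ring and both cyano groups come through untouched, and the product is `N#C[C@H]1[C@H](C#N)CC=C[C@@H]1c1ccco1`.

The saddle point and the minima on both sides were optimised at B3LYP-D3(BJ)/def2-SVP in the gas phase; every other level below is a single point on those structures. Convention for these notes: unless something else is named, an energy here is an electronic energy at B3LYP-D3(BJ)/def2-SVP in the gas phase, and a barrier is counted from the separated molecules.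

Questions to keep open while reading on. How high is the barrier at the geometry's own level? What does each of the other levels make of it? How far does each number stand from the first one?

Starting at home, the calculation finds a barrier of 7.9 kcal/mol in electronic energy above the separated molecules at B3LYP-D3(BJ)/def2-SVP in the gas phase. Keeping to names that begin alike, next comes a barrier of 18.1 kcal/mol in electronic energy above the separated molecules at B3LYP/6-31G(d)//B3LYP-D3(BJ)/def2-SVP in the gas phase. The triple-zeta single point has a barrier of 11.0 kcal/mol in electronic energy above the separated molecules at B3LYP-D3(BJ)/def2-TZVP//B3LYP-D3(BJ)/def2-SVP in the gas phase. Moving on in the list of names, I get a barrier of 10.2 kcal/mol in electronic energy above the separated molecules at M06-2X/6-31G(d)//B3LYP-D3(BJ)/def2-SVP in the gas phase. Its companion entry is a barrier of 11.2 kcal/mol in electronic energy above the separated molecules at M06-2X/6-311+G(d,p)//B3LYP-D3(BJ)/def2-SVP in the gas phase. The remaining level returns a barrier of 12.7 kcal/mol in electronic energy above the separated molecules at ωB97X-D/6-311+G(d,p)//B3LYP-D3(BJ)/def2-SVP in the gas phase.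

Reaction energies, same order. At home the computed value is a -36.7 kcal/mol reaction energy in electronic energy between the separate, relaxed molecules of the two sides at B3LYP-D3(BJ)/def2-SVP in the gas phase. Then a -24.4 kcal/mol reaction energy in electronic energy between the separate, relaxed molecules of the two sides at B3LYP/6-31G(d)//B3LYP-D3(BJ)/def2-SVP in the gas phase, and a -29.9 kcal/mol reaction energy in electronic energy between the separate, relaxed molecules of the two sides at B3LYP-D3(BJ)/def2-TZVP//B3LYP-D3(BJ)/def2-SVP in the gas phase. After these stand a -44.8 kcal/mol reaction energy in electronic energy between the separate, relaxed molecules of the two sides at M06-2X/6-31G(d)//B3LYP-D3(BJ)/def2-SVP in the gas phase and a -42.7 kcal/mol reaction energy in electronic energy between the separate, relaxed molecules of the two sides at M06-2X/6-311+G(d,p)//B3LYP-D3(BJ)/def2-SVP in the gas phase. The closing entry is a -43.2 kcal/mol reaction energy in electronic energy between the separate, relaxed molecules of the two sides at ωB97X-D/6-311+G(d,p)//B3LYP-D3(BJ)/def2-SVP in the gas phase.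

Now the shifts of the barrier, same order again. Set against B3LYP-D3(BJ)/def2-SVP, B3LYP/6-31G(d)//B3LYP-D3(BJ)/def2-SVP raises the barrier, counted from the separated molecules, by 10.2 kcal/mol, both in electronic energy in the gas phase. Set against B3LYP-D3(BJ)/def2-SVP, B3LYP-D3(BJ)/def2-TZVP//B3LYP-D3(BJ)/def2-SVP raises the barrier, counted from the separated molecules, by 3.1 kcal/mol, both in electronic energy in the gas phase. Set against B3LYP-D3(BJ)/def2-SVP, M06-2X/6-31G(d)//B3LYP-D3(BJ)/def2-SVP raises the barrier, counted from the separated molecules, by 2.3 kcal/mol, both in electronic energy in the gas phase. Set against B3LYP-D3(BJ)/def2-SVP, M06-2X/6-311+G(d,p)//B3LYP-D3(BJ)/def2-SVP raises the barrier, counted from the separated molecules, by 3.3 kcal/mol, both in electronic energy in the gas phase. Set against B3LYP-D3(BJ)/def2-SVP, ωB97X-D/6-311+G(d,p)//B3LYP-D3(BJ)/def2-SVP raises the barrier, counted from the separated molecules, by 4.8 kcal/mol, both in electronic energy in the gas phase.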